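Look at what sits on the reacting atoms in `C[N+:8](C)([O-:3])[CH2:9]/[CH:2]=[CH:4]/C1CC1>>C[N:8](C)[O:3][C@@H:4](C1CC1)[CH:2]=[CH2:9]`. N8 carries a formal positive charge, two methyl groups, the oxygen O3 with its formal negative charge, and the methylene carbon C9. C9 is joined to C2, and C2 is joined by a double bond to C4, which bears the cyclopropyl ring and one hydrogen. On the right, O3 stands between N8 and C4, and C2 and C9 make up a terminal vinyl group. The bond C4-O3 forms, C9-N8 breaks, C2-C9 rises to a double bond and C4-C2 drops to a single bond. The step drawn here, read from left to right, is a [2,3]-Meisenheimer rearrangement of an allylic amine oxide.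

The saddle point and the minima on both sides were optimised at B3LYP-D3(BJ)/def2-SVP, and each other level below is a single point on those geometries. How high is the barrier at that level, and how far does the number differ from level to level? The setting, unless another is named: electronic energy, B3LYP-D3(BJ)/def2-SVP, the gas phase, with a barrier measured from the reactant at its lowest located minimum. The calculation finds a barrier of 9.9 kcal/mol in electronic energy above the reactant at its lowest located minimum at B3LYP-D3(BJ)/def2-SVP in the gas phase. For the whole step it has a reaction energy that comes to -14.2 kcal/mol in electronic energy between the reactant and the product, each at its lowest located minimum at B3LYP-D3(BJ)/def2-SVP in the gas phase.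

Which numbers belong to B3LYP/def2-SVP, with the same basis set? The step has a barrier of 10.7 kcal/mol in electronic energy above the reactant at its lowest located minimum at B3LYP/def2-SVP//B3LYP-D3(BJ)/def2-SVP in the gas phase. Its balance from end to end is a reaction energy that comes to -15.5 kcal/mol in electronic energy between the reactant and the product, each at its lowest located minimum at B3LYP/def2-SVP//B3LYP-D3(BJ)/def2-SVP in the gas phase. With B3LYP-D3(BJ)/def2-SVP as the reference, B3LYP/def2-SVP//B3LYP-D3(BJ)/def2-SVP moves the barrier, counted from the reactant at its lowest located minimum, by no more than 0.8 kcal/mol, in electronic energy in the gas phase: the two values count as about the same.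

What stands at B3LYP-D3(BJ)/6-31G(d), another basis set under the name of the geometry's own level? On those geometries the step has a barrier of 11.8 kcal/mol in electronic energy above the reactant at its lowest located minimum at B3LYP-D3(BJ)/6-31G(d)//B3LYP-D3(BJ)/def2-SVP in the gas phase. Between the two ends lies a reaction energy that comes to -13.0 kcal/mol in electronic energy between the reactant and the product, each at its lowest located minimum at B3LYP-D3(BJ)/6-31G(d)//B3LYP-D3(BJ)/def2-SVP in the gas phase. With B3LYP-D3(BJ)/def2-SVP as the reference, B3LYP-D3(BJ)/6-31G(d)//B3LYP-D3(BJ)/def2-SVP gives a barrier, counted from the reactant at its lowest located minimum, that is 1.9 kcal/mol higher, in electronic energy in the gas phase.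

And B3LYP/6-31G(d), with that same basis set? Here the step shows a barrier of 12.6 kcal/mol in electronic energy above the reactant at its lowest located minimum at B3LYP/6-31G(d)//B3LYP-D3(BJ)/def2-SVP in the gas phase. Its two ends are separated by a reaction energy that comes to -14.4 kcal/mol in electronic energy between the reactant and the product, each at its lowest located minimum at B3LYP/6-31G(d)//B3LYP-D3(BJ)/def2-SVP in the gas phase. With B3LYP-D3(BJ)/def2-SVP as the reference, B3LYP/6-31G(d)//B3LYP-D3(BJ)/def2-SVP gives a barrier, counted from the reactant at its lowest located minimum, that is 2.7 kcal/mol higher, in electronic energy in the gas phase.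

What stands at B3LYP-D3(BJ)/def2-TZVP, with a third basis set? On the same geometries the step shows a barrier of 12.7 kcal/mol in electronic energy above the reactant at its lowest located minimum at B3LYP-D3(BJ)/def2-TZVP//B3LYP-D3(BJ)/def2-SVP in the gas phase. For the step as a whole there is a reaction energy that comes to -10.5 kcal/mol in electronic energy between the reactant and the product, each at its lowest located minimum at B3LYP-D3(BJ)/def2-TZVP//B3LYP-D3(BJ)/def2-SVP in the gas phase. With B3LYP-D3(BJ)/def2-SVP as the reference, B3LYP-D3(BJ)/def2-TZVP//B3LYP-D3(BJ)/def2-SVP gives a barrier, counted from the reactant at its lowest located minimum, that is 2.8 kcal/mol higher, in electronic energy in the gas phase.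

And ωB97M-V/def2-TZVP, with another functional on that third basis set? The step comes out with a barrier of 20.1 kcal/mol in electronic energy above the reactant at its lowest located minimum at ωB97M-V/def2-TZVP//B3LYP-D3(BJ)/def2-SVP in the gas phase. Its two ends are separated by a reaction energy that comes to -12.3 kcal/mol in electronic energy between the reactant and the product, each at its lowest located minimum at ωB97M-V/def2-TZVP//B3LYP-D3(BJ)/def2-SVP in the gas phase. With B3LYP-D3(BJ)/def2-SVP as the reference, ωB97M-V/def2-TZVP//B3LYP-D3(BJ)/def2-SVP gives a barrier, counted from the reactant at its lowest located minimum, that is 10.2 kcal/mol higher, in electronic energy in the gas phase.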